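`N[C:9](C1[CH2:8][CH:7]1[OH:6])=[O:2]`

The ring of reacting atoms at the saddle point has six members, H6, O6, C7, C8, C9 and O2, in the reaction `N[C:9](C1[CH2:8][CH:7]1[OH:6])=[O:2]>>N[C:9]1([OH:2])C([CH:7]=[O:6])[CH2:8]1`. In this step a carbon-carbon bond forms, a hydrogen-oxygen bond forms, a carbon-carbon bond breaks, a hydrogen-oxygen bond breaks, a carbon-oxygen single bond becomes a double bond and a carbon-oxygen double bond becomes a single bond; the steps of its class, steps that start from one molecule, taken from two public data sets and computed anew, all share this pattern of bonds between the same elements. In the steps of one class the same bonds change and the same ones share an atom; the members have at most 10 non-hydrogen atoms. The reactant is a three-membered carbon ring with two substituents on neighbouring ring carbons. C7 is a ring carbon that bears one hydrogen and the hydroxyl group, O6 with H6. C8 is the methylene carbon of the ring. The third ring atom carries no label; it bears one hydrogen and the primary amide group. The amide carbon is C9, which bears the amino nitrogen and the doubly bonded O2. C7 and C9 are both bonded to the unlabelled carbon, and each of them bears an oxygen. C8 and C9 share no bond in the reactant, and H6 is the one hydrogen among the reacting atoms. In this step C7-C8 breaks and C8-C9 forms. O6-H6 breaks and O2-H6 forms. C7-O6 rises to a double bond and C9-O2 drops to a single bond. The product has a new three-membered carbon ring made of C8, C9 and the unlabelled carbon. C9 now bears the amino nitrogen and a hydroxyl group, O2 with the former H6. C7 is now an aldehyde carbon outside the ring, with one hydrogen and a double bond to O6. One level throughout, B3LYP-D3(BJ)/def2-SVP, geometries and harmonic frequencies included; 298.15 K, an ideal gas at 1 atm; in this class one molecule passes through the saddle point; each barrier is taken from the minimum at the reactant end of the path. From electronic to Gibbs free energy a barrier adds three changes: zero-point energy, thermal enthalpy, and entropy times minus the temperature. The electronic barrier of this step, 50.2 kcal/mol, becomes 47.1 kcal/mol in free energy: the correction amounts to -3.1 kcal/mol. Over 162 counted steps of the class: a median correction of -2.6 kcal/mol, -4.0 kcal/mol to -1.5 kcal/mol for four in five; this step's correction lies inside that range. An estimate for a further step of the class: its electronic barrier with 2.6 kcal/mol taken off, give or take 1.4 kcal/mol; at least four counted steps in five bear that out. Tried on this step: 50.2 kcal/mol with 2.6 kcal/mol taken off comes to 47.6 kcal/mol; the calculation gives 47.1 kcal/mol: 0.5 kcal/mol off, inside the margin.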